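The diene `N#C[C:8]1=[CH:4]C[CH:9]=[CH:2]1` is a five-membered ring that carries one cyano group, on C8. C8 is joined to C4 on one side and to C2 on the other, and C2 is joined to C9; a ring methylene links C4 and C9. The alkene `[CH2:1]=[CH:5]C#N` carries its cyano group on C5, while C1 is an unsubstituted methylene end. As drawn in `N#C[C:8]1=[CH:4]C[CH:9]=[CH:2]1.N#C[CH:5]=[CH2:1]>>N#C[C:8]1=[CH:2][C@@H:9]2C[C@H:4]1[CH2:1][C@H:5]2C#N`, C4-C1 forms and C9-C5 forms. C4-C8, C2-C9 and C1-C5 each drop to a single bond. C8-C2 rises to a double bond. The reacting atoms make up a ring of six atoms at the transition state, and the approach is exo. The product `N#CC1=C[C@@H]2C[C@H]1C[C@H]2C#N` is bicyclic and keeps a cyano group on its remaining double bond.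

The forecaster reasoned that a cyclic diene with its ends locked close to each other should reach such a transition state cheaply. It thought that the cyano group on the diene would make it a poorer match for an alkene that bears a cyano group as well, and that this should push the barrier up somewhat. The forecaster judged the alkene to be only moderately activated. For the reaction energy, the forecaster argued that the trade of two pi bonds for two sigma bonds should release a good deal of energy, and that the substituents would change this little.

A barrier needs a convention, and for this case barriers are counted from the separated molecules; unless something else is named they are given in electronic energy, in the gas phase, at ωB97M-V/def2-TZVP//B3LYP-D3(BJ)/def2-SVP. For the saddle point the calculation gives a 14.5 kcal/mol barrier in electronic energy above the separated molecules at ωB97M-V/def2-TZVP//B3LYP-D3(BJ)/def2-SVP in the gas phase. On the height of the climb, the blind forecast of 18.5 kcal/mol for the barrier in electronic energy above the separated molecules at ωB97M-V/def2-TZVP//B3LYP-D3(BJ)/def2-SVP in the gas phase was 4.0 kcal/mol too high. Between the two sides lies a reaction energy of -31.5 kcal/mol in electronic energy between the separate, relaxed molecules of the two sides at ωB97M-V/def2-TZVP//B3LYP-D3(BJ)/def2-SVP in the gas phase. The blind forecast of -30.0 kcal/mol for the reaction energy in electronic energy between the separate, relaxed molecules of the two sides at ωB97M-V/def2-TZVP//B3LYP-D3(BJ)/def2-SVP in the gas phase was 1.5 kcal/mol too high, which counts as a hit.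

The starting point of the count comes next. The two molecules form a complex, and from that zero the same saddle point has a 20.5 kcal/mol barrier in electronic energy above the complex of the two partners at ωB97M-V/def2-TZVP//B3LYP-D3(BJ)/def2-SVP in the gas phase. At the level of the geometries, counted from the complex of the two partners the barrier in electronic energy at B3LYP-D3(BJ)/def2-SVP in the gas phase is 7.4 kcal/mol higher than counted from the separated molecules. One caution: in a basis of this size each partner borrows the other's basis functions once the two are close, which lowers the complex and the transition state by a few kcal/mol against the separated molecules (basis-set superposition).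

The level of theory is the second setting; on unchanged geometries, the barrier in electronic energy above the separated molecules in the gas phase, always with the saddle point and the minima on both sides as optimised at B3LYP-D3(BJ)/def2-SVP, comes to 8.5 kcal/mol at B3LYP-D3(BJ)/def2-SVP, 10.4 kcal/mol at M06-2X/6-31G(d), 8.1 kcal/mol at PBE0-D3(BJ)/def2-TZVP, 12.5 kcal/mol at ωB97X-D/def2-SVP and 14.5 kcal/mol at ωB97M-V/def2-TZVP. Against the geometry's own level, in electronic energy in the gas phase, the change from B3LYP-D3(BJ)/def2-SVP to ωB97X-D/def2-SVP//B3LYP-D3(BJ)/def2-SVP raises the barrier, counted from the separated molecules, by 4.1 kcal/mol. For another functional, in electronic energy in the gas phase, the change from B3LYP-D3(BJ)/def2-SVP to M06-2X/6-31G(d)//B3LYP-D3(BJ)/def2-SVP raises the barrier, counted from the separated molecules, by 1.9 kcal/mol. Likewise, in electronic energy in the gas phase, the change from B3LYP-D3(BJ)/def2-SVP to PBE0-D3(BJ)/def2-TZVP//B3LYP-D3(BJ)/def2-SVP moves the barrier, counted from the separated molecules, by 0.4 kcal/mol, which counts as about the same.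

The medium remains. For the polar solvent, going from the gas phase to the SMD (solvation model based on density) continuum model of acetonitrile at B3LYP-D3(BJ)/def2-SVP, in electronic energy, moves the barrier, counted from the separated molecules, by 0.4 kcal/mol, which counts as about the same. For the other solvent, going from the gas phase to the SMD (solvation model based on density) continuum model of toluene at B3LYP-D3(BJ)/def2-SVP, in electronic energy, moves the barrier, counted from the separated molecules, by 0.9 kcal/mol, which counts as about the same.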